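The forecaster's first thought on seeing the structures was that this should be a skeletal shuffle of the acid and an addition of methanol packed into a single event. I retell the reasoning before I look at any number.

I start with what is drawn. Partner A is `C=[CH:2][CH2:8][C:3](=[O:1])O`, which bears O1, C2, C3 and C8, and partner B is `C[OH:4]`, which bears O4 and H4. The whole step is `C=[CH:2][CH2:8][C:3](O)=[O:1].C[OH:4]>>C=[CH:2][C:3](O)([OH:1])[CH2:8][O:4]C`. In the acid, the methylene carbon C8 sits between the vinyl carbon C2 and the carboxyl carbon C3. In `C=[CH:2][C:3](O)([OH:1])[CH2:8][O:4]C`, C3 is joined to C2 directly. C3-C2 forms. C8-C2 breaks. C8-O4 forms. O4-H4 breaks. O1-H4 forms. C3 ends up carrying two hydroxyl groups.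

Now the reasoning. The forecaster pictured the methylene as passing through a bridged situation, shared between C2 and O4. It reasoned that the carboxyl carbon would have to build its new carbon-carbon bond while giving up its double bond to oxygen. The forecaster thought that neither the vinyl group nor the acid hydroxyl would offer any help. It reasoned that methanol should be a poor nucleophile toward carbon. The proton transfer was expected to come along only under the pull of the geometry. The forecaster concluded that the barrier should lie beyond thermal reach. For C8-C2 it reasoned that the bond should be stretched yet still present, since the methylene would have to stay anchored while O4 approached. For O4-H4 it expected a clear lengthening, since the proton was thought to be travelling toward O1. The forecaster judged the bond changes to be interlocked, so the transition state should sit in the middle of the path.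

Now I go through the calculation, one question at a time. I begin with geometry. The reacting atoms form a ring of six atoms at the saddle point, and it has a single imaginary frequency of 649i cm-1. I take the breaking carbon-carbon bond. The optimised path starts with C8-C2 measuring 1.51 Å at the reactant end of the path, and the saddle point has C8-C2 measuring 2.07 Å at the transition state. On this distance, the forecast of 2.05 Å for C8-C2 was 0.02 Å too short, which counts as a hit.

Next the bond from oxygen to hydrogen in partner B. I find O4-H4 measuring 0.97 Å at the reactant end of the path, then O4-H4 measuring 1.02 Å at the transition state. The forecast of 1.15 Å for O4-H4 was 0.13 Å too long, which counts as a hit.

I fix the convention for the energies: the level is ωB97M-V/def2-TZVP//B3LYP-D3(BJ)/def2-SVP in the gas phase and the energies are given in electronic energy, unless something else is named; a barrier is counted from the separated molecules. How high is the climb? The geometry level alone yields a 72.8 kcal/mol barrier in electronic energy above the separated molecules at B3LYP-D3(BJ)/def2-SVP in the gas phase. The refined energy comes out as a 78.3 kcal/mol barrier in electronic energy above the separated molecules at ωB97M-V/def2-TZVP//B3LYP-D3(BJ)/def2-SVP in the gas phase. As to the height, the blind forecast of 75.0 kcal/mol for the barrier in electronic energy above the separated molecules at ωB97M-V/def2-TZVP//B3LYP-D3(BJ)/def2-SVP in the gas phase was 3.3 kcal/mol too low.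

Where does that energy go? Bending the acid takes 96.0 kcal/mol of electronic energy to distort partner A into its transition-state shape at B3LYP-D3(BJ)/def2-SVP in the gas phase. Methanol needs 1.9 kcal/mol of electronic energy to distort partner B into its transition-state shape at B3LYP-D3(BJ)/def2-SVP in the gas phase. Against these stands an electronic interaction energy of -25.2 kcal/mol between the two distorted partners at the transition state at B3LYP-D3(BJ)/def2-SVP in the gas phase.

One question is left: how far have the bonds come at the saddle point? I need a yardstick: the bond orders are of Wiberg's kind, in the IAO basis and the charges are IAO charges, at B3LYP-D3(BJ)/def2-SVP. For the carbon skeleton, C3-C2 stands at 70% of its change in bond order at the transition state, and C8-C2 stands at 69% of its change in bond order. For the capture by methanol, C8-O4 stands at 28% of its change in bond order. For the proton, O4-H4 stands at 13% of its change in bond order, and O1-H4 stands at 12% of its change in bond order. On average the several forming and breaking bonds stand at 38% of their change in bond order. Regarding the place of the saddle point on the path, the blind forecast that the transition state would be central does not hold: the transition state is early.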